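Let us put the reaction on the board: `[nH:9]1[c:4](=[O:2])c(c(n([C@H]2O[C@H](CO)CC2)c1=O)Cc1ccccc1)CC.C[OH:6]>>O=c1[n:9][c:4](c(CC)c(n1[C@@H]1CC[C@@H](CO)O1)Cc1ccccc1)[OH:2].C[OH:6]`.

The forecaster thought of one methanol as a bridge between N9 and O2. Its oxygen O6 should accept H9 from N9 and should give up H6 to O2. The forecaster expected both transfers to occur in a single concerted step through a closed cycle of atoms. The forecaster reasoned that this cycle should be easier to reach than the tight arrangement of an unassisted shift. The forecaster expected an uphill step, because the amide-like character at N9 and the strong carbonyl at C4 would be lost. The forecaster argued that in the gas phase the transition state should avoid a true ion pair, and that both protons should be near mid-flight. Since the step should be uphill, the transition state should be late and should resemble the product. The forecaster reasoned that one protic bridge across an amide unit in the gas phase should set the height of the barrier. H6 should stretch its bond to O6 as it moves toward the basic carbonyl oxygen. H9 should have largely arrived at O6, because a late transition state should favour the new bond from H9 to O6 and the nitrogen should give up its proton readily. The forecaster was shown the structures, the changing bonds, the method and the questions, and no number.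

Now we turn to the board itself. In the drawn reactants N9 carries H9 and C4 carries O2 as a carbonyl oxygen; in the drawn products O2 carries the former H6 and N9 has lost H9. Methanol stands on both sides, with O6 bearing H6 on the left and the former H9 on the right.

The step is a proton shift from a nitrogen to the oxygen of the carbonyl group beside it, with methanol carrying the proton.

Behind the structures and energies stands the neural network potential OrbMol v2. The potential mimics ωB97M-V with def2-TZVPD. Electronic energies were corrected by a small network trained on like steps at the potential's target DFT level.

Gas-phase electronic energy is meant, measured from the partners' complex.

For the step as a whole we write an 8.2 kcal/mol reaction energy, from the first minimum to the last, with the products together as one complex. On the height of the saddle point, we write down an activation barrier of 17.9 kcal/mol. The blind guess of 18.0 kcal/mol for the barrier lies 0.1 kcal/mol over the calculated value. Only one starting arrangement and conformer of the partners was followed.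

Let us ask how far each bond has changed. Bond orders are Wiberg's, computed with GFN2-xTB. Around H9 the saddle point shows an N9-H9 bond order of 0.34 in the transition structure and an H9-O6 bond order of 0.51. Around H6 we note an H6-O6 bond order of 0.46 and an O2-H6 bond order of 0.38. On the ring we mark an N9-C4 bond order of 1.31 and a C4-O2 bond order of 1.38.

Next come the distances, taking H9 again. The reactant side of the board has N9-H9 of length 1.02 Å at the path's start, and the product side has H9-O6 of length 0.98 Å at the end of the path. At the transition state we draw an N9-H9 distance of 1.34 Å at the transition state and an H9-O6 distance of 1.17 Å at the saddle. The guess of 1.22 Å for H9-O6 is 0.05 Å longer than the calculated value.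

Turning to H6, the reactant side has an H6-O6 length of 0.97 Å at the reactant end of the path, and the product side has O2-H6 measuring 0.99 Å at the path's end. The saddle point carries an O2-H6 separation of 1.25 Å in the transition structure beside H6-O6 measuring 1.18 Å in the transition state. The guess of 1.28 Å for H6-O6 is 0.10 Å longer than the calculated value. The electronic energies hold no zero-point energy, and a hydrogen moves in this step.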